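The bonds that have to be made and broken carry their atom labels in the reaction as drawn: `C[Si](C)(C)[C:2]1=[CH:5][CH2:3][O:9][S@@:4](=O)[CH2:6]1>>C[Si](C)(C)[C:2]([CH:5]=[CH2:3])=[CH2:6].O=[S:4]=[O:9]`. The step drawn here, read from left to right, is a retro-hetero-Diels-Alder loss of sulfur dioxide from a sultine to a diene.

C6-S4 and C3-O9 are the two bonds that break, and both belong to the ring of the reactant. That reactant, `C[Si](C)(C)[C:2]1=[CH:5][CH2:3][O:9][S@@:4](=O)[CH2:6]1`, is a six-membered ring of four carbons, one oxygen and one sulfur, which runs C2, C5, C3, O9, S4, C6 and back to C2. Its one carbon-carbon double bond is C2-C5. C2 bears the trimethylsilyl group and no hydrogen, and the silicon of that group stands outside the ring, with three methyl groups on it. C5 bears one hydrogen. C3 is a methylene carbon, bonded to C5 and to the ring oxygen O9. C6 is a second methylene carbon, bonded to C2 and to S4. S4 stands between O9 and C6, carries an unlabelled oxygen by a double bond, and is a stereocentre, drawn with a defined configuration. No pair of atoms that is unbonded in the reactant becomes bonded in the products. The remaining changes are changes of bond order between neighbours. C6-C2 rises to a double bond. C5-C3 rises to a double bond. C2-C5 drops to a single bond, which links the two new double bonds in the diene `[CH2:3]=[CH:5][C:2](=[CH2:6])[Si](C)(C)C`, with methylene ends at C3 and C6 and the trimethylsilyl group on C2. O9-S4 rises to a double bond, and S4 departs with both its oxygens as sulfur dioxide, `O=S=O`.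

Geometries from B3LYP-D3(BJ)/def2-SVP; on them electronic energies in the gas phase, barriers from the reactant at its lowest located minimum. The barrier of this step: 19.5 kcal/mol at B3LYP-D3(BJ)/def2-SVP; 16.3 kcal/mol at B3LYP-D3(BJ)/def2-TZVP; the move, -3.2 kcal/mol. For that change the class's median is -4.6 kcal/mol over 78 steps computed alike; eight of ten lie between -5.3 kcal/mol and -3.2 kcal/mol; this step lies at the upper edge of that span. The barrier at B3LYP-D3(BJ)/def2-SVP with the class's median added came within 1.4 kcal/mol of the barrier at B3LYP-D3(BJ)/def2-TZVP in eight of ten or more of these steps: allow for as much on a next step of the class. For this step too the sum came within the allowance: 14.9 kcal/mol, 1.4 kcal/mol from its barrier at B3LYP-D3(BJ)/def2-TZVP.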